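`Clc1cccc([C:5](c2cccc(Cl)c2)=[O+:6][O-:1])c1.[OH2:2]`

Notes to self on this step. Three bonds to keep track of: C5-O2 forms, O1-H2 forms, O2-H2 breaks. H2 passes from O2 to O1, and O2 stays behind on C5.

The reaction as drawn: `Clc1cccc([C:5](c2cccc(Cl)c2)=[O+:6][O-:1])c1.[OH2:2]>>Clc1cccc([C:5](c2cccc(Cl)c2)([O:6][OH:1])[OH:2])c1`.

As drawn, from left to right, this step is an addition of the O-H bond of a single water or alcohol molecule across a carbonyl oxide, computed in the gas phase.

Now the partners, read off the drawing. In `[O-:1][O+:6]=[C:5](c1cccc(Cl)c1)c1cccc(Cl)c1` there is one central carbon, C5, carrying two benzene rings, each with a chlorine meta to the point of attachment. C5 is double-bonded to O6. O6 carries the formal plus charge and is bonded to O1, which carries the formal minus charge. The other partner is water, `[OH2:2]`: O2 with H2 and a second hydrogen.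

C5 and O1 are the two ends of the three-atom chain C5, O6, O1, so O2 goes to one end and H2 goes to the other. In `[OH:1][O:6][C:5]([OH:2])(c1cccc(Cl)c1)c1cccc(Cl)c1` C5 has four single bonds: to the two rings, to O6 and to O2. O6 is still bonded to O1, O1 now carries the former H2, and O2 keeps its other hydrogen. Both formal charges are gone. C5-O6 drops to a single bond as well.

Now along the path. The setting, unless another is named: electronic energy, B3LYP-D3(BJ)/def2-SVP, the gas phase; a barrier is measured from the complex of the two partners. The bond orders are of Wiberg's kind, in the IAO basis.

H2 is the atom to watch, held by O2 in the reactant pair and by O1 in the drawn structure on the right. C5-O2 is the other bond to read.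

26% of the way along the stretch of the path in which the bonds change the electronic energy at B3LYP-D3(BJ)/def2-SVP in the gas phase lies 7.4 kcal/mol above the complex of the two partners; C5-O2 measures 2.14 Å (bond order 0.21), O1-H2 measures 1.53 Å (0.22), O2-H2 measures 1.04 Å (0.67).

Where does the transition state lie? The transition state lies at 36% of the stretch of the path in which the bonds change.

What do the three bonds look like there? 36% of the way along the stretch of the path in which the bonds change the electronic energy at B3LYP-D3(BJ)/def2-SVP in the gas phase lies 8.5 kcal/mol above the complex of the two partners; C5-O2 measures 2.03 Å (bond order 0.33), O1-H2 measures 1.36 Å (0.34), O2-H2 measures 1.12 Å (0.55).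

How far have they come on average? Early or late is judged here by the bond orders: on average the three forming and breaking bonds have come 32% of their way at the transition state (early under 40%, late over 60%), which makes it early; the place on the way, in per cent of the stretch, is a second measure.

How high is the barrier? The calculation finds an 8.5 kcal/mol barrier in electronic energy above the complex of the two partners at B3LYP-D3(BJ)/def2-SVP in the gas phase. Beside it stands an 8.5 kcal/mol barrier in electronic energy above the complex of the two partners at ωB97M-V/def2-TZVP//B3LYP-D3(BJ)/def2-SVP in the gas phase.

Do O1-H2 and O2-H2 change together or one after the other? Along the path O1-H2 and O2-H2 change together, and at the transition state, O1-H2 and O2-H2 are about equally far along.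

By what point of the stretch has each bond made half of its change? C5-O2 has made half of its change by 45% of the stretch of the path in which the bonds change. O1-H2 has made half of its change by 42% of that stretch, and O2-H2 has made half of its change by 42% of that stretch.

The path runs in one stage.

Back to O2-H2 and C5-O2, the two bonds at the oxygen that came from water.

96% of the way along the stretch of the path in which the bonds change the electronic energy at B3LYP-D3(BJ)/def2-SVP in the gas phase lies 23.6 kcal/mol below the complex of the two partners; C5-O2 measures 1.45 Å (bond order 0.92), O1-H2 measures 0.98 Å (0.79), O2-H2 measures 1.83 Å (0.07). The point at 96% of that stretch is not the path's end: its energy stands 4.5 kcal/mol above the minimum at the product end of the path. The step has a reaction energy in electronic energy between the minima at the two ends of the path at B3LYP-D3(BJ)/def2-SVP in the gas phase that comes to -28.1 kcal/mol.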